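Student: How far does the barrier of this step move between two kinds of calculation, and what do I allow for on a next step of its class?

Tutor: Let us begin with what sits at the reacting atoms in the step as drawn, `[CH:9]#[N+:5][NH-:3].CC/[CH:4]=[CH:1]/C>>CC[C@H:4]1[CH:9]=[N:5][NH:3][C@@H:1]1C`. The step drawn here, read from left to right, is a 1,3-dipolar cycloaddition of a nitrile imine to an alkene. Take the nitrile imine `[CH:9]#[N+:5][NH-:3]` to start with. It is a chain of three heavy atoms. C9 at one end bears one hydrogen and is joined to N5 by a triple bond. N5 in the middle bears the formal positive charge and no hydrogen. N3 at the other end bears one hydrogen and the formal negative charge, and a single bond links it to N5. No carbon group sits on any of these three atoms. Now look at the alkene `CC/[CH:4]=[CH:1]/C`, whose double bond is drawn trans. C4 bears an ethyl group and one hydrogen, and C1 bears a methyl group and one hydrogen. Next, join the two molecules. Two bonds form: C9-C4 forms between the carbon end of the nitrile imine and the ethyl-bearing carbon of the alkene, and N3-C1 forms between the nitrogen end and the methyl-bearing carbon. In the same step, C9-N5 drops to a double bond and C4-C1 drops to a single bond. At the saddle point the reacting atoms C9, N5, N3, C1 and C4 form a ring of five atoms. What is new in the product `CC[C@H:4]1[CH:9]=[N:5][NH:3][C@@H:1]1C` is a five-membered ring of three carbons and two nitrogens, with no formal charges. C4 and C1 are now stereocentres, each bearing its alkyl group and one hydrogen, while C9 and N3 each keep their hydrogen and N5 bears none. Barriers from the separated molecules, in electronic energy, in the gas phase, on geometries optimised at B3LYP-D3(BJ)/def2-SVP. At B3LYP-D3(BJ)/def2-SVP this step's barrier is 6.4 kcal/mol, at B3LYP-D3(BJ)/def2-TZVP 8.6 kcal/mol: a move by +2.2 kcal/mol. Over 173 steps of the class, computed alike, that change has a median of +2.6 kcal/mol; its middle eight tenths run from +2.1 kcal/mol to +3.9 kcal/mol: this step lies inside that span. The barrier at B3LYP-D3(BJ)/def2-SVP with the class's median added came within 1.3 kcal/mol of the barrier at B3LYP-D3(BJ)/def2-TZVP in eight of ten or more of these steps: allow for as much on a next step of the class. This step's own sum, 9.0 kcal/mol, misses its barrier at B3LYP-D3(BJ)/def2-TZVP by 0.4 kcal/mol: within the allowance; without the median added the miss is 2.2 kcal/mol; this step is itself among the 173 steps counted.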